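The bonds to be made and broken carry their atom labels in this reaction: `O=c1o[cH:6][cH:7][cH:1][cH:5]1.O=C1C[C:4](=[CH2:2])C(=O)O1>>O=C1C[C@@:4]2(C(=O)O1)[C@H:6]1OC(=O)[C@H:5]([CH:1]=[CH:7]1)[CH2:2]2`. The step drawn here, read from left to right, is a Diels-Alder reaction of a 2-pyrone with an alkene. Two bonds form, C5-C2 and C6-C4, and no bond breaks outright. Three bonds of the pyrone and one of the alkene change their order: C7-C6 drops to a single bond, C5-C1 drops to a single bond, C1-C7 rises to a double bond, and C2-C4 drops to a single bond.

The pyrone, `O=c1[cH:5][cH:1][cH:7][cH:6]o1`, is a six-membered lactone ring. It holds the ring oxygen, the carbonyl carbon bonded to that oxygen, and four carbons in the sequence C6, C7, C1, C5, each with one hydrogen. Drawn with localised double bonds, it has them at C7-C6 and C5-C1, with C1-C7 single between them. C6 is bonded to the ring oxygen, and C5 is bonded to the carbonyl carbon.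

The partner, `[CH2:2]=[C:4]1CC(=O)OC1=O`, is a five-membered cyclic anhydride with an exocyclic double bond, C2-C4. C2 is a methylene end with two hydrogens. C4 is a ring carbon with no hydrogen, bonded to one anhydride carbonyl carbon and to a ring methylene carbon, which carries the second carbonyl carbon.

The pairing joins C6, the oxygen-bearing end, to C4, and C5, the carbonyl-bearing end, to C2. The product, `O=C1C[C@@:4]2([CH2:2][C@H:5]3[CH:1]=[CH:7][C@@H:6]2OC3=O)C(=O)O1`, has a new six-membered carbocycle through C5, C2, C4, C6, C7 and C1, with its double bond at C1-C7. The lactone link spans C6 and C5 as a bridge, giving a bicyclic skeleton. C4 is now a spiro centre shared with the intact anhydride ring.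

Geometries from B3LYP-D3(BJ)/def2-SVP; on them electronic energies in the gas phase, barriers from the separated molecules. 15.9 kcal/mol at M06-2X/def2-TZVP, 16.1 kcal/mol at ωB97M-V/def2-TZVP: this step's barrier moves by +0.2 kcal/mol between the two. The 31 steps of its class computed alike show 0.0 kcal/mol in the median for that change, eight of ten between -0.4 kcal/mol and +0.5 kcal/mol: this step lies inside that span. Between M06-2X/def2-TZVP and ωB97M-V/def2-TZVP the class's median move is small, 0.0 kcal/mol: on a next step of this class computed alike it is the allowance that counts: 0.5 kcal/mol around the barrier at M06-2X/def2-TZVP with the median added, as in eight of ten or more of these steps. This step's own sum, 15.9 kcal/mol, misses its barrier at ωB97M-V/def2-TZVP by 0.2 kcal/mol: within the allowance.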